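`C[C:5](C)([CH2:6]C(F)F)[N+:1](C)(C)[O-:2]`

Three bonds have to change on this one, H6-O2, H6-C6 and C5-N1, and the labels in the drawing mark them: `C[C:5](C)([CH2:6]C(F)F)[N+:1](C)(C)[O-:2]>>C[C:5](C)=[CH:6]C(F)F.C[N:1](C)[OH:2]`. The step drawn here, read from left to right, is a Cope elimination. The starting material, `C[C:5](C)([CH2:6]C(F)F)[N+:1](C)(C)[O-:2]`, is an amine oxide, neutral overall. N1 carries a formal positive charge and is bonded to two methyl groups, to C5 and to O2, and O2 carries a formal negative charge. C5 has no hydrogen on it: it bears two methyl groups, N1 and C6. C6 is a methylene carbon with two hydrogens, one of them H6, and a difluoromethyl group. Read along the bonds, the reacting atoms run O2, N1, C5, C6, H6. H6-C6 breaks and H6-O2 forms, and C5-N1 breaks, which splits the one molecule into two. C6-C5 rises to a double bond. That double bond is what is new in the alkene `C[C:5](C)=[CH:6]C(F)F`. The second product, `C[N:1](C)[OH:2]`, is a hydroxylamine: O2 now bears the former H6, and N1 is neutral.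

Harmonic frequencies, geometries and energies all come from B3LYP-D3(BJ)/def2-SVP, gas phase; both barriers are heights above the reactant at its lowest located minimum; throughout this class one molecule passes through the saddle point. To the electronic barrier is added the change in zero-point energy, the energy that a molecule's vibrations keep even at absolute zero. This step's barrier goes from 13.7 kcal/mol in electronic energy to 9.6 kcal/mol with zero-point energy: by -4.1 kcal/mol. 86 steps counted for the class: a median correction of -4.3 kcal/mol, four in five between -4.8 kcal/mol and -3.6 kcal/mol; this step's correction lies inside that range. An estimate for a further step of the class: its electronic barrier with 4.3 kcal/mol taken off, give or take 0.7 kcal/mol; at least four counted steps in five bear that out. Checked on this step itself: 9.4 kcal/mol from the rule, 9.6 kcal/mol from the calculation, a distance of 0.2 kcal/mol, inside the margin. B3LYP-D3(BJ)/def2-SVP puts this step's electronic barrier too low: on the same geometries ωB97M-V/def2-TZVP gives 22.7 kcal/mol.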